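What happens in `FC(F)(F)[C:3]#[N+:7][O-:1].COC(=O)[C:4]#[C:5]C(F)(F)F>>COC(=O)[c:4]1[c:3](C(F)(F)F)[n:7][o:1][c:5]1C(F)(F)F`, and how high is the barrier of this step?

Two bonds have to be made, C3-C4 and O1-C5, and no bond has to be broken outright. Let us read the two partners atom by atom. In the nitrile oxide, C3 carries a trifluoromethyl group and is joined to N7 by a triple bond, and N7 is joined to O1 by a single bond. N7 bears a formal positive charge and O1 a formal negative one. In the alkyne, C4 carries the methyl ester group, C5 carries a trifluoromethyl group, and C4-C5 is drawn as a triple bond. Neither alkyne carbon bears a hydrogen. So the nitrile oxide brings a chain of three atoms, C3, N7 and O1, and the alkyne brings two, C4 and C5.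

Now look at the ends of that chain. C3 has to bond to C4, the carbon with the ester group. O1 has to bond to C5, the carbon with the trifluoromethyl group. The alkyne has two different ends, so the opposite orientation can also be drawn, but the product here is the one with C3-C4 and O1-C5. Both new bonds belong to the same step, and at the saddle point the reacting atoms form a ring of five atoms.

Next, the product. Its five-membered ring runs C3, N7, O1, C5, C4 and back to C3. The formal charges on N7 and O1 are gone, and the ring is neutral as drawn. The trifluoromethyl groups stay on C3 and C5 and the ester group stays on C4, so C4 stands between two carbons that each carry a trifluoromethyl group.

The drawing ends here, and the height of the barrier belongs to the calculation.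

Each number in a solvent rests on single points at the gas-phase geometries, in electronic energy at B3LYP-D3(BJ)/def2-SVP, and is set against the gas phase; the barrier is counted from the complex of the two partners; up to 0.5 kcal/mol counts as about the same. The calculation gives a barrier of 13.6 kcal/mol in the gas phase. In acetonitrile the conductor-like model raises the barrier by 0.4 kcal/mol and SMD raises it by 0.9 kcal/mol: the first counts as about the same as in the gas phase. In toluene the conductor-like model raises the barrier by 0.2 kcal/mol and SMD raises it by 0.9 kcal/mol: the first counts as about the same as in the gas phase. In the conductor-like model the barrier comes out about the same in acetonitrile and in toluene: 0.2 kcal/mol apart. Charges are IAO charges. The labelled atoms are the nitrile oxide's C3, N7 and O1 and the alkyne's C4 and C5; at them C3-C4 and O1-C5 form, C3-N7 and C4-C5 are drawn as triple bonds in the reactants and as ring bonds in the product, and N7-O1 is a ring bond too. The labelled atoms bear 0.17 e less charge, whatever its sign, at the transition state than at the reactant end of the path. Of every 100 steps computed alike whose labelled atoms bear over 0.10 e less charge, signs aside, at the transition state, acetonitrile in the conductor-like model lowers the barrier in 31, leaves it about the same in 36 and raises it in 33: this step is one of the 36 with about the same barrier; in SMD acetonitrile raises this step's barrier.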